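How does the phenyl ring get from oxygen to nitrogen in `C/[N:8]=[C:6](\c1ccc(Br)cc1)[O:9][c:7]1ccccc1>>C[N:8]([C:6](c1ccc(Br)cc1)=[O:9])[c:7]1ccccc1`, and how high is the barrier on the way?

Start with the bonds that have to be made and broken. C7-N8 forms and C7-O9 breaks: in that pair of changes the phenyl ring, through its carbon C7, trades O9 for N8 as its neighbour. Two further bonds answer to that exchange. O9-C6 rises to a double bond and C6-N8 drops to a single bond.

Now read the structure on the left slowly, atom by atom. C6 carries the bromophenyl ring, a double bond to N8 and a single bond to O9. N8 carries the methyl group. O9 links C6 to C7, the ring carbon of the phenyl group. Follow that chain of atoms: C7, O9, C6, N8. The phenyl ring starts at one end of the chain and has to finish at the other end, on N8.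

Then read the structure on the right. N8 is bound to three carbons: the methyl carbon, C6 and C7. O9 is bound to C6 alone, as the oxygen of a carbonyl group, and the product is an amide. Each of the two benzene rings has six carbons on both sides of the arrow, and the bromine stays on its ring. No atom enters or leaves, and no hydrogen moves. The two structures are isomers, and every change of bonding lies among the four atoms of that chain.

What remains is the cost of this move, and for that we turn to the calculation.

No structure was relaxed in a solvent: each number there rests on single points at the gas-phase geometries and is set against the gas phase; energies are electronic, at B3LYP-D3(BJ)/def2-SVP, the barrier counted from the minimum at the reactant end of the path; 0.5 kcal/mol or less counts as about the same.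

For the passage of C7 from O9 to N8, the calculation finds a barrier of 39.7 kcal/mol in the gas phase.

Acetonitrile lowers the barrier by 1.5 kcal/mol in the conductor-like model and lowers it by 2.1 kcal/mol in SMD.

Toluene lowers the barrier by 0.8 kcal/mol in the conductor-like model and lowers it by 1.4 kcal/mol in SMD.

Of the two solvents in the conductor-like model, acetonitrile gives the lower barrier, by 0.7 kcal/mol.

By charge is meant the IAO charge.

The labelled atoms are C6, the carbon bearing the bromophenyl ring, N8, the nitrogen bearing the methyl group, O9, the oxygen, and C7, the phenyl ring carbon; at them C7-N8 forms, C7-O9 breaks, O9-C6 rises to a double bond and C6-N8 drops to a single bond.

Signs aside, the labelled atoms bear about as much charge at the transition state as at the reactant end of the path.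

Of every 100 steps computed alike whose labelled atoms bear about as much charge, signs aside, at the transition state, acetonitrile in the conductor-like model lowers the barrier in 46, leaves it about the same in 36 and raises it in 18: this step is one of the 46 with the lower barrier; in SMD acetonitrile lowers this step's barrier.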